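Start at the reactant end of the path, before any bond has started to change. Two partners stand there: isopropyl azide, `CC(C)N=[N+]=[N-]`, and cyclopropene, `C1=CC1`. The whole change, with the reacting atoms labelled, is `CC(C)[N:6]=[N+:5]=[N-:7].C1[CH:4]=[CH:9]1>>CC(C)[N:6]1[N:5]=[N:7][C@@H:9]2C[C@H:4]12`. As drawn, from left to right, this step is a 1,3-dipolar cycloaddition of an azide to an alkene.

Take the azide. It is a chain of three nitrogens joined by two double bonds. N6 carries the isopropyl group, N5 is the middle of the chain, and N7 is the free end. N5 bears a formal plus charge and N7 a formal minus charge. The carbon on N6 holds two methyl groups and one hydrogen. Nothing sits on N7 at all, so the two ends of the azide are different: one is substituted and the other is bare.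

Now the alkene partner. Cyclopropene is a ring of three carbons. C4 and C9 are joined by the double bond, and the third ring carbon is a methylene group bonded to each of them. C4 carries one hydrogen and C9 carries one hydrogen. No other group stands on either alkene carbon, so as drawn the two carry identical groups.

Next, what the drawing demands. N6-C4 forms as a new bond. N7-C9 forms as a new bond. N6-N5 drops to a single bond. C4-C9 drops to a single bond. Between N5 and N7 the drawing shows a double bond on both sides of the arrow. The formal charges on N5 and N7 do not appear in the drawn product, and every atom of both partners ends up in one molecule.

That product is `CC(C)[N:6]1[N:5]=[N:7][C@@H:9]2C[C@@H:4]21`. It has a five-membered ring of three nitrogens and two carbons, and this ring shares the bond between C4 and C9 with the three-membered ring, which the methylene group still closes. The isopropyl group stays on N6, which now holds three single bonds: to the isopropyl carbon, to N5 and to C4. C4 and C9 each hold four bonds and are drawn as stereocentres.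

On the way there, at the saddle point, the reacting atoms N6, N5, N7, C9 and C4 form a ring of five atoms.

Energies are electronic, at B3LYP-D3(BJ)/def2-SVP in the gas phase, counted from the complex of the two partners; how far a bond has come means the share made of its change in Wiberg bond order between the path's two ends. The step has a barrier of 12.6 kcal/mol and a reaction energy of -49.1 kcal/mol. At the saddle point N6-C4 measures 2.21 Å (bond order 0.27) and N7-C9 measures 2.26 Å (bond order 0.27). The 434 steps of its class, computed alike, have a median of 35% for how far the two forming bonds have come at the saddle point, and eight of ten lie between 26% and 39%; here it is 26% on the mean: this step lies at the lower edge of that span, within a point of its end. These steps split at their median reaction energy, -21.0 kcal/mol: the more downhill half has its saddle points at a median of 34%, the other half at 37%: in this class the bonds have come less far at the saddle points of the more downhill steps; this step is of the more downhill half. Three classes, computed alike and ordered by their median reaction energies, each with that median and, behind it, the median of how far the bonds have come at its saddle points: a 1,3-dipolar cycloaddition of a nitrile sulfide to an alkene, 410 steps: -33.6 kcal/mol, 27%; this step's class, 434 steps: -21.0 kcal/mol, 35%; a loss of carbon monoxide from a furan-2,3-dione to an alpha-oxoketene, 158 steps: +18.8 kcal/mol, 69%. A next step of this step's class has 9 points to allow for around the class's median: eight of ten or more of its steps keep within that; less far the more downhill that next step is. At the more reliable ωB97M-V/def2-TZVP the median reaction energy for the 1,3-dipolar cycloaddition of a nitrile sulfide to an alkene would be about -44 kcal/mol in place of -33.6 kcal/mol.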